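What difference do two kinds of calculation on one set of geometries give for the barrier of this step, does the step go with its class, and what is to be allowed for on a next step of that class?

Read off as drawn, the reacting atoms of `CCC(=O)[C@@H:7]([C:9]#[CH:1])[O:2][CH:6]=[CH2:5]>>CCC(=O)[CH:7]=[C:9]=[CH:1][CH2:5][CH:6]=[O:2]` carry these groups: C7 bears a hydrogen, the ketone carbonyl, the ether oxygen O2 and the alkyne carbon C9; C9 is joined by its triple bond to C1, which ends the chain with one hydrogen; O2 links C7 to the vinyl group, where C6 bears one hydrogen and C5 is a methylene end. C7 is a stereocentre as drawn, and neither molecule holds a ring. The ketone carbonyl and the ethyl group on it keep all their bonds in this step.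

As drawn, from left to right, this step is a propargyl Claisen-type [3,3]-sigmatropic rearrangement to an allene.

One bond forms and one breaks. The new carbon-carbon bond C5-C1 joins the two ends of the chain, and O2-C7 breaks. Four further bonds between the reacting atoms are redrawn. C6-O2 rises to a double bond, C5-C6 drops to a single bond, and C7-C9 rises to a double bond, while C9-C1 drops from a triple to a double bond. At the saddle point the reacting atoms form a ring of six atoms, and the ketone carbonyl is s-cis to the forming C7-C9 double bond.

The product `CCC(=O)[CH:7]=[C:9]=[CH:1][CH2:5][CH:6]=[O:2]` is open-chain. Its new features are an allene running over C7, C9 and C1 and an aldehyde group at C6, which now bears O2 as its carbonyl oxygen. C5 is now a methylene link between C1 and C6, and C7 keeps its hydrogen and the ketone carbonyl.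

On geometries from B3LYP-D3(BJ)/def2-SVP throughout: electronic energies in the gas phase, with barriers from the reactant at its lowest located minimum. This step's barrier is 25.9 kcal/mol at B3LYP-D3(BJ)/def2-SVP and 24.9 kcal/mol at B3LYP-D3(BJ)/def2-TZVP: it moves by -1.0 kcal/mol. The 112 steps of its class computed alike show -1.1 kcal/mol in the median for that change, eight of ten between -1.8 kcal/mol and +0.3 kcal/mol: this step lies inside that span. In eight of ten or more of these steps the class's median, added to the barrier at B3LYP-D3(BJ)/def2-SVP, gave the barrier at B3LYP-D3(BJ)/def2-TZVP to within 1.4 kcal/mol: on a next step of the class computed alike allow for that much. For this step the sum is 24.8 kcal/mol and the barrier at B3LYP-D3(BJ)/def2-TZVP 24.9 kcal/mol: 0.1 kcal/mol apart, within the allowance.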